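The bonds that have to be made and broken are read from the labelled reaction `[NH:2]=[NH+:1][NH-:8].COC(=O)[CH:5]=[CH2:6]>>COC(=O)[C@@H:5]1[NH:8][NH:1][NH:2][CH2:6]1`. As drawn, from left to right, this step is a 1,3-dipolar cycloaddition of an azimine to an alkene. Two bonds form, N2-C6 and N8-C5, and no pair of atoms bonded on the left side comes apart on the right. The first molecule on the left is an open chain of three nitrogen atoms, N2, N1 and N8, each bearing one hydrogen. N1 carries a formal positive charge and N8 a formal negative charge, while the uncharged end, N2, is joined to N1 by a double bond. The second molecule is an alkene with a methyl ester group on C5; C6 is its methylene end. The negatively charged end of the chain bonds to the carbon that bears the ester group, and the uncharged end bonds to the methylene carbon. On the right stands one neutral molecule with a saturated ring of five atoms, three nitrogens and two carbons. N2-N1 drops to a single bond, as does C6-C5. C5 is a stereocentre in the product, drawn as one configuration. Both reaction energies are taken between the separate, relaxed molecules of the two sides, the reactant side's energy being taken off the product side's; a single level serves throughout, B3LYP-D3(BJ)/def2-SVP in the gas phase, for geometries and harmonic frequencies too; the class is one in which two molecules become one; 298.15 K, every species an ideal gas at 1 atm. A correction of +16.8 kcal/mol leads from this step's reaction energy of -34.8 kcal/mol in electronic energy to -18.0 kcal/mol in free energy. Two molecules end as one, so free motion has turned into vibration: the entropy term alone comes to +13.3 kcal/mol; the rest of the correction, +3.5 kcal/mol, is zero-point energy and thermal enthalpy. Whatever the class, over 22,021 computed steps in which two molecules become one, the largest with 28 non-hydrogen atoms, around a median of +18.1 kcal/mol, four in five of the corrections lie from +16.1 kcal/mol to +19.7 kcal/mol; so a step of no known class is estimated by its electronic reaction energy plus 18.1 kcal/mol, with 2.0 kcal/mol as the margin. That margin comes from the classes counted, most of them cycloadditions, and does not hold for every class: many steps that join two molecules add only about 15 kcal/mol. In this class by itself 232 steps are counted: a median correction of +19.0 kcal/mol, with four in five from +17.4 kcal/mol to +19.8 kcal/mol; this step lies under that range. To estimate the reaction energy in free energy of a further step of this class, add 19.0 kcal/mol to its electronic reaction energy and allow 1.6 kcal/mol, as far as that range reaches from the median; such a margin covers the correction alone and says nothing of how accurate either reaction energy is. For this step the count of molecules alone leads to -16.7 kcal/mol, the calculation to -18.0 kcal/mol: a gap of 1.3 kcal/mol, inside the count's margin of 2.0 kcal/mol. By the class's rule the estimate is -34.8 kcal/mol plus 19.0 kcal/mol, or -15.8 kcal/mol: a gap of 2.2 kcal/mol to the computed -18.0 kcal/mol, outside that rule's margin of 1.6 kcal/mol; of the two the rule by the count of molecules lands nearer.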